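Look at what sits on the reacting atoms in `CC(=O)/[CH:6]=[N+:3](/C)[O-:1].CC(=O)N(C)[CH:4]=[CH2:5]>>CC(=O)N(C)[C@@H:4]1[C@H:6](C(C)=O)[N:3](C)[O:1][CH2:5]1`. C6 carries an acetyl group and a hydrogen, and its double bond runs to N3, which bears a methyl group and the negatively charged O1. In the other molecule, C4 carries a hydrogen and an amide nitrogen with a methyl group and an acetyl group on it, while C5 is a bare methylene end. As drawn, from left to right, this step is a 1,3-dipolar cycloaddition of a nitrone to an alkene. What must change? C6-C4 forms and O1-C5 forms, so a five-membered ring closes, and you can see that C6-N3 and C4-C5 each drops to a single bond.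

So how hard should this step be? The forecaster reasoned that the acetyl group on C6 would lower the accepting orbital of the dipole. It reasoned that the nitrogen on C4 would push density into the double bond. Those two effects should make a good electronic match. The forecaster argued that joining C6 to C4 ran against the natural orbital pairing. That regiochemistry should cost a slightly higher barrier than the alternative. The forecaster expected two pi bonds turning into two sigma bonds to release energy. It thought the lost conjugation and the weak nitrogen-oxygen bond of the new ring would give some of that back.

From here on, unless the sentence names something else, read every energy as electronic energy at ωB97M-V/def2-TZVP on geometries from B3LYP-D3(BJ)/def2-SVP in the gas phase and every barrier as measured from the separated molecules. How high is the saddle point, then? The calculation gives a barrier of 16.5 kcal/mol at ωB97M-V/def2-TZVP//B3LYP-D3(BJ)/def2-SVP in the gas phase, in electronic energy, above the separated molecules. Concerning that height, the blind forecast of 15.5 kcal/mol for the barrier in electronic energy above the separated molecules at ωB97M-V/def2-TZVP//B3LYP-D3(BJ)/def2-SVP in the gas phase lies 1.0 kcal/mol under the calculated value and counts as a hit.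

Now stay with the same saddle point and change the kind of energy. Next comes a barrier of 17.7 kcal/mol at ωB97M-V/def2-TZVP//B3LYP-D3(BJ)/def2-SVP in the gas phase, in electronic energy with zero-point energy, above the separated molecules. After it stands a barrier of 17.0 kcal/mol at ωB97M-V/def2-TZVP//B3LYP-D3(BJ)/def2-SVP in the gas phase, in enthalpy, above the separated molecules. What do you reach at free energy? You reach a barrier of 31.6 kcal/mol at ωB97M-V/def2-TZVP//B3LYP-D3(BJ)/def2-SVP in the gas phase, in free energy (harmonic, 1 atm), above the separated molecules. At B3LYP-D3(BJ)/def2-SVP in the gas phase, free energy (harmonic, 1 atm) in place of electronic energy raises the barrier, counted from the separated molecules, by 15.1 kcal/mol. And the low modes? Here you find a barrier of 32.0 kcal/mol at ωB97M-V/def2-TZVP//B3LYP-D3(BJ)/def2-SVP in the gas phase, in free energy (low modes after Grimme, 1 atm), above the separated molecules. The standard state is the reference concentration that every dissolved species is taken to have when its free energy is quoted. Switch the reference and you have a barrier of 29.7 kcal/mol at ωB97M-V/def2-TZVP//B3LYP-D3(BJ)/def2-SVP in the gas phase, in free energy (harmonic, 1 M), above the separated molecules. The series closes with a barrier of 30.1 kcal/mol at ωB97M-V/def2-TZVP//B3LYP-D3(BJ)/def2-SVP in the gas phase, in free energy (low modes after Grimme, 1 M), above the separated molecules.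

Now keep the structures and change the method. Level after level on the same structures (the saddle point and the minima on both sides, from B3LYP-D3(BJ)/def2-SVP), the barrier in electronic energy above the separated molecules in the gas phase reads 11.4 kcal/mol at B3LYP-D3(BJ)/def2-SVP, 11.0 kcal/mol at B3LYP-D3(BJ)/6-31G(d), 17.8 kcal/mol at B3LYP-D3(BJ)/def2-TZVP, 11.4 kcal/mol at M06-2X/6-31G(d) and 16.5 kcal/mol at ωB97M-V/def2-TZVP. Take one change at a time, beginning with the basis: going from B3LYP-D3(BJ)/def2-SVP to B3LYP-D3(BJ)/6-31G(d)//B3LYP-D3(BJ)/def2-SVP, in electronic energy in the gas phase, moves the barrier, counted from the separated molecules, by 0.4 kcal/mol: the two values count as about the same. What about the functional? Here, going from B3LYP-D3(BJ)/def2-SVP to M06-2X/6-31G(d)//B3LYP-D3(BJ)/def2-SVP, in electronic energy in the gas phase, moves the barrier, counted from the separated molecules, by 0.0 kcal/mol: the two values count as about the same. And the remaining basis? For that one, going from B3LYP-D3(BJ)/def2-SVP to B3LYP-D3(BJ)/def2-TZVP//B3LYP-D3(BJ)/def2-SVP, in electronic energy in the gas phase, raises the barrier, counted from the separated molecules, by 6.4 kcal/mol.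

Where does the step lead? The step has a -26.5 kcal/mol reaction energy at ωB97M-V/def2-TZVP//B3LYP-D3(BJ)/def2-SVP in the gas phase, in electronic energy, between the separate, relaxed molecules of the two sides. The path has a -16.6 kcal/mol reaction energy at ωB97M-V/def2-TZVP//B3LYP-D3(BJ)/def2-SVP in the gas phase, in electronic energy, between the minima at the two ends of the path. It also has a -7.8 kcal/mol reaction energy at B3LYP-D3(BJ)/def2-SVP in the gas phase, in electronic energy, between the minima at the two ends of the path. The blind forecast of -27.0 kcal/mol for the reaction energy in electronic energy between the separate, relaxed molecules of the two sides at ωB97M-V/def2-TZVP//B3LYP-D3(BJ)/def2-SVP in the gas phase lies 0.5 kcal/mol under the calculated value and counts as a hit.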